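How high is the barrier of the step `Cc1ccc([N:2]=[N+:3]=[N-:4])cc1.C/[CH:1]=[CH:7]\C=O>>Cc1ccc([N:2]2[N:3]=[N:4][C@H:1](C)[C@@H:7]2C=O)cc1`, how long are the two forming bonds at its transition state, and where on the path does that transition state stand?

A forecaster answering blind could see the structures, the bonds that change, the level and the medium, and could see no number of the calculation. The step drawn here, read from left to right, is a 1,3-dipolar cycloaddition of an azide to an alkene. Partner A is `Cc1ccc([N:2]=[N+:3]=[N-:4])cc1`, which bears N2, N3 and N4, and partner B is `C/[CH:1]=[CH:7]\C=O`, which bears C1 and C7. C7 carries the aldehyde group, C1 carries the methyl group, N2 carries the aryl ring, and N4 is the end nitrogen of the azide. Two bonds form, N2-C7 and N4-C1, and they close a ring of five atoms: N2, N3, N4, C1 and C7. N2-N3 drops to a single bond, and C7-C1 drops to a single bond.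

The forecaster mistakenly assumed that N4 would carry the larger coefficient in the occupied orbital of partner A, though in an azide that coefficient lies on the substituted nitrogen, here N2. The forecaster reasoned that this orbital would pair with the empty orbital of partner B, with the larger lobe of that orbital at C1. The forecaster concluded that N4-C1 should be the shorter forming bond at the transition state and that N2-C7 should be the longer one. The forecaster expected both forming bonds to stay long at the transition state, and it judged that transition state to be early. The forecaster argued that the barrier would rest on the primary bonding and on the distortion of the two partners, and that the methyl group on C1 would add to it.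

Start with the frontier orbitals: the gap from the HOMO of partner A to the LUMO of partner B at B3LYP-D3(BJ)/def2-SVP, 4.4 eV, is smaller than the gap from the HOMO of partner B to the LUMO of partner A at B3LYP-D3(BJ)/def2-SVP, 5.9 eV. The saddle point of the calculation has a single imaginary frequency of 383i cm-1, and the path has a single stage. It belongs to the s-trans form, with the oxygen of the carbonyl group on C7 on the side of its bond to C7 away from the double bond C7-C1.

Its geometry answers the second question. The optimised structure has an N2-C7 distance of 2.20 Å at the transition state. The forecast of 2.30 Å for N2-C7 was 0.10 Å too long, which counts as a hit. The other new bond comes to an N4-C1 distance of 1.98 Å. The forecast of 2.15 Å for N4-C1 was 0.17 Å too long. In the finished ring the values are an N2-C7 distance of 1.46 Å at the product end of the path and an N4-C1 distance of 1.48 Å.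

By bond order is meant the Wiberg bond order in the IAO basis, by charge the IAO charge, at B3LYP-D3(BJ)/def2-SVP. The forming bonds show a bond order of 0.29 for N2-C7 at the transition state and a bond order of 0.45 for N4-C1. The bonds inherited from the two partners show a bond order of 1.42 for N2-N3, a bond order of 1.41 for C7-C1 and a bond order of 2.02 for N3-N4. N2-C7 has covered 30% of the way to its product bond order, and N4-C1 has covered 46% of the way to its product bond order. On average the two forming bonds stand at 38% of their change in bond order. The motion across the saddle point comes next: N2-C7 makes up 29% of the stretching of the two forming bonds in the imaginary mode, and N4-C1 makes up 71% of the stretching of the two forming bonds in the imaginary mode. Charge between the partners is a further question: partner B has given up 0.03 e of charge at the transition state, and partner A has taken up 0.03 e of charge at the transition state. At the transition state, N2-C7 is less advanced than N4-C1.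

Now the place of the saddle point on the path. The blind forecast that the transition state would be early holds: the saddle point is early.

That leaves the energy. Energies are given in electronic energy at ωB97M-V/def2-TZVP//B3LYP-D3(BJ)/def2-SVP in the gas phase and a barrier is counted from the complex of the two partners, unless something else is named. The whole step comes to a reaction energy of -23.3 kcal/mol at ωB97M-V/def2-TZVP//B3LYP-D3(BJ)/def2-SVP in the gas phase, in electronic energy, between the minima at the two ends of the path. With the saddle point and the minima on both sides kept as optimised at B3LYP-D3(BJ)/def2-SVP, the barrier in electronic energy above the complex of the two partners in the gas phase comes to 19.6 kcal/mol at B3LYP-D3(BJ)/def2-SVP, 18.6 kcal/mol at PBE0-D3(BJ)/def2-SVP, 20.2 kcal/mol at PBE0-D3(BJ)/def2-TZVP, 23.8 kcal/mol at ωB97X-D/6-311+G(d,p) and 23.8 kcal/mol at ωB97M-V/def2-TZVP. The blind forecast of 22.0 kcal/mol for the barrier in electronic energy above the complex of the two partners at ωB97M-V/def2-TZVP//B3LYP-D3(BJ)/def2-SVP in the gas phase was 1.8 kcal/mol too low, which counts as a hit.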